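In `FC(F)[C:8]#[N+:3][S-:9].CC[C:2](C1CC1)=[O:5]>>CC[C@@:2]1(C2CC2)[C:8](C(F)F)=[N:3][S:9][O:5]1` the two bonds to be made are C8-C2 and S9-O5. The step drawn here, read from left to right, is a 1,3-dipolar cycloaddition of a nitrile sulfide to a carbonyl group. This way round is one of two ways in which these two partners could add; calculation alone does not settle which way such partners take in an experiment. The nitrile sulfide `FC(F)[C:8]#[N+:3][S-:9]` contains the atom sequence C8, N3, S9: C8 carries a difluoromethyl group and a triple bond to N3, N3 bears a formal positive charge, and the terminal S9 bears a formal negative charge. In the ketone `CC[C:2](=[O:5])C1CC1`, the carbonyl carbon C2 carries an ethyl group and a cyclopropyl group and is doubly bonded to O5. The product `CC[C@:2]1(C2CC2)[O:5][S:9][N:3]=[C:8]1C(F)F` has a five-membered ring made up of C2, C8, N3, S9 and O5, and it carries no formal charges. C2-O5 drops to a single bond, and C8-N3 is drawn as a double bond. S9 is bonded to N3 and O5 by single bonds. C2 carries four different groups, namely ethyl, cyclopropyl, O5 and C8, and the drawing gives it one configuration. All barriers rest on electronic energies from B3LYP-D3(BJ)/def2-SVP; the geometries are those optimised in the gas phase, and a solvent model enters by single-point energies on them; every barrier is taken from the separated molecules. This step's barrier is 13.9 kcal/mol in the gas phase and 15.8 kcal/mol in a conductor-like polarizable continuum model of toluene; that makes a shift of +1.9 kcal/mol. In the class as counted, 52 steps, the median of the shifts is +1.9 kcal/mol, and +1.2 kcal/mol to +2.7 kcal/mol is the span of eight in ten; this step, itself not counted, lies within that span; the remark given above for this step is of the kind for which most steps were kept out of such counts. For a further step that belongs to this class, the class's rule gives that step's barrier in the conductor-like model of toluene as the one in the gas phase plus 1.9 kcal/mol, in most cases within 0.8 kcal/mol (so far does the span reach from its median); no error of a continuum model is in that margin, only the spread of the shift. For the step at hand, 13.9 kcal/mol plus 1.9 kcal/mol gives 15.8 kcal/mol, the very value computed in the conductor-like model of toluene, to the tenth; with nothing added the gap would be 1.9 kcal/mol.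

How often such an estimate holds was counted on some computed cases of the class; for further cases it may hold less often.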